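Bonds to make and break for `COC(=O)[c:7]1c(=O)o[cH:1][cH:9][cH:4]1.C=CC[CH:5]=[CH2:6]>>C=CC[C@@H:5]1[C@@:7]2(C(=O)OC)C(=O)O[C@H:1]([CH:9]=[CH:4]2)[CH2:6]1`: C7-C5 and C1-C6 form, and no bond breaks. The step drawn here, read from left to right, is a Diels-Alder reaction of a 2-pyrone with an alkene.

Now the partners, atom by atom. The pyrone is a six-membered ring of five carbons and one oxygen, with a lactone carbonyl in the ring and a methyl ester group on the ring carbon beside that carbonyl. That ring carbon is C7. Walking round the ring from C7, away from the carbonyl, I pass C4, C9 and C1, then the ring oxygen, then the carbonyl carbon. C4, C9 and C1 each carry one hydrogen. The two ring atoms that take up the new bonds differ as drawn: C7 has the ester group and stands next to the lactone carbonyl carbon, while C1 has a hydrogen and stands next to the ring oxygen.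

The alkene partner is a five-carbon chain with a double bond at each end. One of them reacts, C5-C6. C6 is the methylene end, and C5 carries one hydrogen and an allyl group. The double bond inside the allyl group stays as drawn in the product.

The pairing to remember: C7 meets C5, and C1 meets C6. The ester-bearing carbon therefore ends up bonded to the allyl-bearing carbon, and the methylene end goes to the ring carbon that has the oxygen on it.

Writing the pyrone with localised double bonds puts them at C7-C4 and C9-C1. C7-C4 drops to a single bond, and so does C9-C1. C5-C6 drops to a single bond as well. C4-C9 rises to a double bond.

In the product, C7 has four carbon neighbours: the ester carbon, the lactone carbonyl carbon, C4 and C5. C1 keeps its hydrogen and its oxygen and has C9 and C6 as neighbours. Three two-atom bridges now join C7 and C1: the lactone oxygen with its carbonyl carbon, C4 with C9, and C5 with C6.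

How far a bond has come means the share that it has made of its change in Wiberg bond order between the path's two ends; energies are electronic, at B3LYP-D3(BJ)/def2-SVP, in the gas phase, counted from the complex of the two partners. The barrier comes to 21.6 kcal/mol, the reaction energy to -19.6 kcal/mol. The saddle point in numbers: C7-C5 2.43 Å (bond order 0.28) and C1-C6 2.04 Å (bond order 0.47). At the saddle point the two forming bonds have come 39% of their way on the mean; its class, 32 steps computed alike, has a median of 40%, with eight of ten from 37% to 42%: this step lies inside that span. Cut in two at their median reaction energy, -13.6 kcal/mol, these steps part so: the more downhill half has its saddle points at a median of 40%, the other half at 42%: in this class the bonds have come less far at the saddle points of the more downhill steps; this step is of the more downhill half. Its class beside two others computed alike, in the order of their median reaction energies; each gives that median and the median of how far the bonds have come at the saddle points: 68 steps of the kind a diimide reduction of an alkyne: -89.5 kcal/mol, 15%; this step's own class, 32 steps: -13.6 kcal/mol, 40%; 294 steps of the kind a loss of carbon monoxide from a furan-2,3-dione to an alpha-oxoketene: +19.0 kcal/mol, 68%. A next step of this step's class has 3 points to allow for around the class's median: eight of ten or more of its steps keep within that; less far the more downhill that next step is. With the geometries unchanged, a better level, ωB97M-V/def2-TZVP, gives this step a reaction energy of -26.7 kcal/mol. At ωB97M-V/def2-TZVP the median reaction energy for this step's class would be about -21 kcal/mol in place of -13.6 kcal/mol.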